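Two new bonds have to be made in `CC/[CH:5]=[N+:6](/C)[O-:4].FC(F)(F)C[C:2]#[CH:3]>>CC[C@H:5]1[N:6](C)[O:4][C:2](CC(F)(F)F)=[CH:3]1`: C5-C3 and O4-C2, and no bond has to be broken outright. C5-N6 drops to a single bond, and C3-C2 drops to a double bond. The ethyl group stays on C5 and the methyl group stays on N6. C2 carries the trifluoromethyl group through a methylene, and C3 keeps its hydrogen. C5, N6, O4, C2 and C3 make up the five-membered ring of the product, `CC[C@@H]1C=C(CC(F)(F)F)ON1C`.

The step drawn here, read from left to right, is a 1,3-dipolar cycloaddition of a nitrone to an alkyne.

The saddle point and the minima on both sides were optimised at B3LYP-D3(BJ)/def2-SVP, and every other level in this account is a single point on those structures. A barrier is always a barrier at some level, and I ask two plain things of this one. How high is the pass between the two sides? How far does the number differ from level to level?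

Unless the sentence names something else, read every energy as electronic energy at B3LYP-D3(BJ)/def2-SVP in the gas phase and every barrier as measured from the separated molecules. The level of the structures themselves gives a barrier of 7.0 kcal/mol at B3LYP-D3(BJ)/def2-SVP in the gas phase, in electronic energy, above the separated molecules. Now take the two levels whose names open in the same way. One of them gives a barrier of 12.9 kcal/mol at B3LYP/6-31G(d)//B3LYP-D3(BJ)/def2-SVP in the gas phase, in electronic energy, above the separated molecules. Its neighbour comes out with a barrier of 11.4 kcal/mol at B3LYP-D3(BJ)/def2-TZVP//B3LYP-D3(BJ)/def2-SVP in the gas phase, in electronic energy, above the separated molecules. Next stand two levels that share a name and differ in basis set. The calculation arrives at a barrier of 12.0 kcal/mol at ωB97X-D/6-311+G(d,p)//B3LYP-D3(BJ)/def2-SVP in the gas phase, in electronic energy, above the separated molecules. With the other basis set, the saddle point lies at a barrier of 13.8 kcal/mol at ωB97X-D/def2-TZVP//B3LYP-D3(BJ)/def2-SVP in the gas phase, in electronic energy, above the separated molecules. The remaining level, with a name of its own, yields a barrier of 11.5 kcal/mol at ωB97M-V/def2-TZVP//B3LYP-D3(BJ)/def2-SVP in the gas phase, in electronic energy, above the separated molecules.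

Now the balance between the two ends of the step, in the same order of levels. The starting entry is a reaction energy of -51.6 kcal/mol at B3LYP-D3(BJ)/def2-SVP in the gas phase, in electronic energy, between the separate, relaxed molecules of the two sides. The two levels with the matching opening give a reaction energy of -46.1 kcal/mol at B3LYP/6-31G(d)//B3LYP-D3(BJ)/def2-SVP in the gas phase, in electronic energy, between the separate, relaxed molecules of the two sides and a reaction energy of -42.9 kcal/mol at B3LYP-D3(BJ)/def2-TZVP//B3LYP-D3(BJ)/def2-SVP in the gas phase, in electronic energy, between the separate, relaxed molecules of the two sides. The pair that shares a name gives a reaction energy of -49.7 kcal/mol at ωB97X-D/6-311+G(d,p)//B3LYP-D3(BJ)/def2-SVP in the gas phase, in electronic energy, between the separate, relaxed molecules of the two sides and a reaction energy of -48.8 kcal/mol at ωB97X-D/def2-TZVP//B3LYP-D3(BJ)/def2-SVP in the gas phase, in electronic energy, between the separate, relaxed molecules of the two sides. The remaining level closes the row with a reaction energy of -51.3 kcal/mol at ωB97M-V/def2-TZVP//B3LYP-D3(BJ)/def2-SVP in the gas phase, in electronic energy, between the separate, relaxed molecules of the two sides.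

How far does each barrier stand from the number at the level of the structures? Taking the levels in the same order, going from B3LYP-D3(BJ)/def2-SVP to B3LYP/6-31G(d)//B3LYP-D3(BJ)/def2-SVP, in electronic energy in the gas phase, raises the barrier, counted from the separated molecules, by 5.9 kcal/mol. For its neighbour, going from B3LYP-D3(BJ)/def2-SVP to B3LYP-D3(BJ)/def2-TZVP//B3LYP-D3(BJ)/def2-SVP, in electronic energy in the gas phase, raises the barrier, counted from the separated molecules, by 4.4 kcal/mol. Turning to the pair with the shared name, going from B3LYP-D3(BJ)/def2-SVP to ωB97X-D/6-311+G(d,p)//B3LYP-D3(BJ)/def2-SVP, in electronic energy in the gas phase, raises the barrier, counted from the separated molecules, by 5.0 kcal/mol. With the other basis set of that pair, going from B3LYP-D3(BJ)/def2-SVP to ωB97X-D/def2-TZVP//B3LYP-D3(BJ)/def2-SVP, in electronic energy in the gas phase, raises the barrier, counted from the separated molecules, by 6.8 kcal/mol. And for the remaining level, going from B3LYP-D3(BJ)/def2-SVP to ωB97M-V/def2-TZVP//B3LYP-D3(BJ)/def2-SVP, in electronic energy in the gas phase, raises the barrier, counted from the separated molecules, by 4.5 kcal/mol.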